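In the step `[CH:2]#[N+:6][NH-:8].C/[CH:4]=[CH:3]/OC(F)(F)F>>C[C@@H:4]1[NH:8][N:6]=[CH:2][C@H:3]1OC(F)(F)F`, two new bonds have to be made, C2-C3 and N8-C4. No bond has to break outright: C3-C4 drops to a single bond, and C2-N6 drops from a triple to a double bond. N6 carries a formal positive charge and N8 a formal negative charge in `[CH:2]#[N+:6][NH-:8]`, and the product shows neither. C3 bears the trifluoromethoxy group and C4 the methyl group, so the methyl-bearing carbon ends up bonded to N8, and the oxygen-bearing carbon to C2. The product ring takes three atoms, C2, N6 and N8, from `C#[N+][NH-]` and two, C3 and C4, from `C/C=C/OC(F)(F)F`. As drawn, from left to right, this step is a 1,3-dipolar cycloaddition of a nitrile imine to an alkene.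

How high is the barrier of this step? From which starting point is it counted, and what becomes of the number when the method changes on fixed structures? What does a continuum medium do to it, and where does the path end?

The level is ωB97M-V/def2-TZVP//B3LYP-D3(BJ)/def2-SVP in the gas phase, the energies are given in electronic energy and a barrier is counted from the separated molecules, unless something else is named. For the saddle point, the calculation arrives at a barrier that comes to 10.7 kcal/mol above the separated molecules, in electronic energy at ωB97M-V/def2-TZVP//B3LYP-D3(BJ)/def2-SVP in the gas phase. The complex of the two partners offers a second starting point. The same saddle point then carries a barrier that comes to 14.2 kcal/mol above the complex of the two partners, in electronic energy at ωB97M-V/def2-TZVP//B3LYP-D3(BJ)/def2-SVP in the gas phase. How far apart do the two zeros lie with the method that produced the geometries? Counted from the complex of the two partners the barrier in electronic energy at B3LYP-D3(BJ)/def2-SVP in the gas phase is 5.8 kcal/mol higher than counted from the separated molecules. One caution: in a basis of this size each partner borrows the other's basis functions once the two are close, which lowers the complex and the transition state by a few kcal/mol against the separated molecules (basis-set superposition).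

Now the structures stay as they are and only the method changes. With the saddle point and the minima on both sides kept as optimised at B3LYP-D3(BJ)/def2-SVP, the barrier in electronic energy above the separated molecules in the gas phase comes to 6.9 kcal/mol at B3LYP-D3(BJ)/def2-SVP, 7.3 kcal/mol at M06-2X/6-31G(d), 10.6 kcal/mol at ωB97X-D/6-311+G(d,p) and 10.7 kcal/mol at ωB97M-V/def2-TZVP. Each of the other methods can also be compared directly with the one that produced the geometries. Set against B3LYP-D3(BJ)/def2-SVP, M06-2X/6-31G(d)//B3LYP-D3(BJ)/def2-SVP moves the barrier, counted from the separated molecules, by 0.4 kcal/mol: the two values count as about the same; both barriers are in electronic energy in the gas phase. Next in line, set against B3LYP-D3(BJ)/def2-SVP, ωB97X-D/6-311+G(d,p)//B3LYP-D3(BJ)/def2-SVP raises the barrier, counted from the separated molecules, by 3.7 kcal/mol; both barriers are in electronic energy in the gas phase.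

The last variation is the medium, treated with two continuum models for each of two solvents. With acetonitrile, the barrier, counted from the separated molecules, rises by 2.7 kcal/mol on the way from the gas phase into a conductor-like polarizable continuum model of acetonitrile, at B3LYP-D3(BJ)/def2-SVP, in electronic energy. The second model offers its own value: the barrier, counted from the separated molecules, rises by 1.5 kcal/mol on the way from the gas phase into the SMD (solvation model based on density) continuum model of acetonitrile, at B3LYP-D3(BJ)/def2-SVP, in electronic energy. Toluene comes next. The barrier, counted from the separated molecules, rises by 1.5 kcal/mol on the way from the gas phase into a conductor-like polarizable continuum model of toluene, at B3LYP-D3(BJ)/def2-SVP, in electronic energy. Alongside it, the barrier, counted from the separated molecules, moves by 0.3 kcal/mol on the way from the gas phase into the SMD (solvation model based on density) continuum model of toluene, at B3LYP-D3(BJ)/def2-SVP, in electronic energy: the two values count as about the same.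

Where does the step lead? The path has a -61.4 kcal/mol reaction energy between the minima at the two ends of the path, in electronic energy at ωB97M-V/def2-TZVP//B3LYP-D3(BJ)/def2-SVP in the gas phase. The same path shows a -54.5 kcal/mol reaction energy between the minima at the two ends of the path, in electronic energy at B3LYP-D3(BJ)/def2-SVP in the gas phase.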